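Start at the reactant end of the path, with the two molecules as drawn and nothing taken on trust: `C[C:8]#[N+:7][CH2-:2].O=[N+]([O-])[C:5]1=[CH:9]CCC1>>C[C:8]1=[N:7][CH2:2][C@H:9]2CCC[C@@:5]12[N+](=O)[O-]`. The step drawn here, read from left to right, is a 1,3-dipolar cycloaddition of a nitrile ylide to an alkene.

The left-hand partner has three atoms to watch: C8, which carries a methyl group and is triply bonded to N7; N7, with a formal positive charge; and C2, a methylene end with a formal negative charge. The right-hand partner is a ring of five carbon atoms. C5 carries a nitro group and a double bond to C9, C9 carries one hydrogen, and three methylene groups complete the ring.

Now read across the arrow. Two bonds form: C8-C5 and C2-C9. C5-C9 drops to a single bond, and C8-N7 drops to a double bond. The two new bonds close a second five-membered ring of C8, N7, C2, C9 and C5, and it shares C5-C9 with the first ring, so the drawn product is bicyclic. C8 still carries its methyl group and C5 still carries the nitro group.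

The arrow says which atoms end up joined, and that is all it says. Distances and energies are what a sceptic asks for next, and they have to come from the calculation. What follows is electronic energy at B3LYP-D3(BJ)/def2-SVP in the gas phase, with each barrier counted from the complex of the two partners, wherever nothing else is named. Alongside that, bond orders are Wiberg bond orders in the IAO basis and charges are IAO charges.

How far is C8 from C5, and C2 from C9, near the start of the stretch in which the bonds change? The point at 2% of the stretch of the path in which the bonds change has an electronic energy at B3LYP-D3(BJ)/def2-SVP in the gas phase of 1.7 kcal/mol above the complex of the two partners, with 2.74 Å for C8-C5 (bond order 0.04), 2.96 Å for C2-C9 (0.07).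

The next thing to pin down is the top of the climb. Where does the transition state lie on that stretch? 32% of the stretch of the path in which the bonds change lies before the transition state. Judged by how far the bond changes have come at the transition state, 17% on average (under 40% early, over 60% late), the transition state is early; the per cent of the stretch says where it lies on the way, which is another measure.

How high is it, then? In the calculation the climb comes out as a 3.2 kcal/mol barrier above the complex of the two partners, in electronic energy at B3LYP-D3(BJ)/def2-SVP in the gas phase. Beside it stands a 5.3 kcal/mol barrier above the complex of the two partners, in electronic energy at ωB97M-V/def2-TZVP//B3LYP-D3(BJ)/def2-SVP in the gas phase. Along the path the bonds change in one stage.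

Look again at the two new bonds, this time by lengths and bond orders. What do C8-C5 and C2-C9 look like at the other edge of the stretch? The point at 99% of the stretch of the path in which the bonds change has an electronic energy at B3LYP-D3(BJ)/def2-SVP in the gas phase of 53.8 kcal/mol below the complex of the two partners, with 1.73 Å for C8-C5 (bond order 0.84), 1.58 Å for C2-C9 (0.96). From the point at 99% of that stretch the energy has 11.2 kcal/mol yet to fall to the minimum at the product end of the path. The step carries a -65.0 kcal/mol reaction energy between the minima at the two ends of the path, in electronic energy at B3LYP-D3(BJ)/def2-SVP in the gas phase. For steps of this kind the more reliable ωB97M-V/def2-TZVP puts the reaction energy about 8 kcal/mol lower than B3LYP-D3(BJ)/def2-SVP does, which would make it about -73 kcal/mol for this step.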